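Notes to self, on a single step. The forecaster could see the structures, the bonds that change, the level and the medium. It could see no number of the calculation: no energy, no length, no bond order. So I start where it started, with the drawing: `N#CC[C:7]#[N+:2][S-:6].CC(=O)O[CH:5]=[C:8](C)C>>CC(=O)O[C@@H:5]1[C:7](CC#N)=[N:2][S:6][C:8]1(C)C`. As drawn, from left to right, this step is a 1,3-dipolar cycloaddition of a nitrile sulfide to an alkene. Partner A is `N#CC[C:7]#[N+:2][S-:6]`, which bears N2, S6 and C7, and partner B is `CC(=O)O[CH:5]=[C:8](C)C`, which bears C5 and C8.

Reading the drawing, C7 carries the cyanomethyl group and is triply bonded to N2, and N2 is bonded to S6. N2 bears the formal positive charge and S6 the formal negative one. In partner B, C5 carries the oxygen of the ester group, C8 carries two methyl groups, and C5 and C8 are joined by a double bond. Two bonds form, C7-C5 and S6-C8. C5-C8 drops to a single bond, and C7-N2 is drawn double in the product. The product as drawn has a five-membered ring.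

The forecaster judged partner A to be high-energy and weakly bound and expected that to keep the barrier in check. It reasoned that oxygen donation from the ester group would help partner B react. It expected the two methyl groups on C8 to add some cost at the sulfur end. The forecaster then guessed a figure for the barrier.

The forecaster argued that the cyanomethyl group on C7 would make that carbon more electrophilic and would favour bond formation there. It reasoned that sulfur would be large and soft with intrinsically long bonds. S6-C8 should look longer than C7-C5 at the transition state even at a comparable stage of formation. The forecaster guessed a figure for each distance. It concluded that both bonds would be partly formed and that the transition state would be central.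

Now the calculation. The level is ωB97X-D/def2-TZVP//B3LYP-D3(BJ)/def2-SVP in the gas phase and the energies are given in electronic energy, unless something else is named; a barrier is counted from the separated molecules. The path runs in one stage. The calculation gives a 10.1 kcal/mol barrier in electronic energy above the separated molecules at ωB97X-D/def2-TZVP//B3LYP-D3(BJ)/def2-SVP in the gas phase. The blind forecast of 13.0 kcal/mol for the barrier in electronic energy above the separated molecules at ωB97X-D/def2-TZVP//B3LYP-D3(BJ)/def2-SVP in the gas phase came out 2.9 kcal/mol too high. Beyond the saddle point comes a reaction energy of -53.1 kcal/mol in electronic energy between the separate, relaxed molecules of the two sides at ωB97X-D/def2-TZVP//B3LYP-D3(BJ)/def2-SVP in the gas phase.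

What does it cost each partner to take on its shape at the saddle point? The electronic distortion energy of partner A at B3LYP-D3(BJ)/def2-SVP in the gas phase, 14.8 kcal/mol, is larger than that of partner B, 9.4 kcal/mol. In those two shapes the pair has an electronic interaction energy of -22.7 kcal/mol between the two distorted partners at the transition state at B3LYP-D3(BJ)/def2-SVP in the gas phase.

Frontier levels of the separate molecules are next. For the first molecule the calculation places the HOMO of partner A at -6.3 eV at B3LYP-D3(BJ)/def2-SVP and the LUMO of partner A at -1.1 eV at B3LYP-D3(BJ)/def2-SVP. For the second it places the HOMO of partner B at -6.3 eV at B3LYP-D3(BJ)/def2-SVP and the LUMO of partner B at -0.2 eV at B3LYP-D3(BJ)/def2-SVP. Which pairing of a filled and an empty orbital has the narrower gap? The gap from the HOMO of partner A to the LUMO of partner B at B3LYP-D3(BJ)/def2-SVP, 6.1 eV, is larger than the gap from the HOMO of partner B to the LUMO of partner A at B3LYP-D3(BJ)/def2-SVP, 5.2 eV.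

On to the geometry of the saddle point, one bond at a time. The optimised structure has a C7-C5 distance of 2.23 Å at the transition state. The forecast of 2.20 Å for C7-C5 came out 0.03 Å too short, which counts as a hit. At the sulfur end the same structure has an S6-C8 distance of 2.83 Å. The forecast of 2.60 Å for S6-C8 came out 0.23 Å too short. For scale, the product end of the path shows a C7-C5 distance of 1.52 Å at the product end of the path and an S6-C8 distance of 1.88 Å.

How far has each bond come at the saddle point? For this question, bond orders are Wiberg bond orders in the IAO basis, at B3LYP-D3(BJ)/def2-SVP. The bond order of C7-C5 at the transition state, 0.29, is larger than that of S6-C8, 0.22. The two bonds that lose order show C7-N2 with a bond order of 2.17 at the transition state and C5-C8 with a bond order of 1.54. C7-C5 has covered 30% of the way to its product bond order. S6-C8 has covered 24% of the way to its product bond order. On average the two forming bonds stand at 27% of their change in bond order. The blind forecast that the transition state would be central does not hold: this is an early transition state.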